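`C[S:1]Cc1cccc(C(F)(F)F)c1.[CH3:7][Br:6]`

How high is the climb when this sulfide meets bromomethane, and what happens to the bonds on the way?

Let us begin with what the drawing shows. S1 carries a methyl group on one side and a methylene group on the other, and that methylene links it to a benzene ring with a trifluoromethyl group in the meta position. In the partner, C7 carries three hydrogens and Br6. Written out in full, the reaction is `C[S:1]Cc1cccc(C(F)(F)F)c1.[CH3:7][Br:6]>>C[S@+:1](Cc1cccc(C(F)(F)F)c1)[CH3:7].[Br-:6]`. The step drawn here, read from left to right, is a bimolecular alkylation of a sulfide by an alkyl halide to a sulfonium salt. Read the two sides against each other: S1-C7 forms and C7-Br6 breaks. On the right, S1 bears three carbons and a formal positive charge, and Br6 stands alone as bromide with a formal negative charge. So a neutral pair goes over into a pair of ions.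

Before any number, hear what a forecaster made of these structures. The forecaster reasoned that both bond changes would occur in one transition state with no intermediate, so the path should have a single stage. The forecaster thought that the trifluoromethyl group would weaken S1 as a nucleophile only slightly. The forecaster argued that the polar medium would stabilise the separating charges, and that this would keep the barrier in the range usual for sulfur alkylations by methyl halides. The forecaster reasoned that C7-Br6 would change ahead of S1-C7, since the methyl group would have to flatten and the bromide begin to depart before the soft sulfur could bond. The forecaster concluded that the transition state would be early, since the ion pair should be strongly stabilised and the step should release energy in that medium.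

Now to the calculation, and the conventions come along with it: barriers are counted from the complex of the two partners; unless something else is named they are given in electronic energy, in a conductor-like polarizable continuum model of acetonitrile, at B3LYP-D3(BJ)/ma-def2-SVP (with p functions on hydrogen); the geometries were optimised in that medium too. Likewise, the bond orders are of Wiberg's kind, in the IAO basis.

Watch S1-C7 and C7-Br6 as we walk the path: 2% into the stretch of the path in which the bonds change, the electronic energy at B3LYP-D3(BJ)/ma-def2-SVP (with p functions on hydrogen) in a conductor-like polarizable continuum model of acetonitrile stands at 4.5 kcal/mol above the complex of the two partners; S1-C7 is 2.92 Å long (bond order 0.05), C7-Br6 is 2.01 Å long (0.94).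

Where does the transition state lie? The transition state comes at 49% of the stretch of the path in which the bonds change. On the place of this point along the way, the blind forecast that the transition state would be early does not hold: judged by how far the bond changes have come at the transition state, 46% on average (under 40% early, over 60% late), the transition state is central; the per cent of the stretch says where it lies on the way, which is another measure.

How high does it stand? The calculation gives a barrier in electronic energy above the complex of the two partners at ωB97M-V/def2-TZVP//B3LYP-D3(BJ)/ma-def2-SVP (with p functions on hydrogen) in a conductor-like polarizable continuum model of acetonitrile that comes to 20.6 kcal/mol. The path's own figure is a barrier in electronic energy above the complex of the two partners at B3LYP-D3(BJ)/ma-def2-SVP (with p functions on hydrogen) in a conductor-like polarizable continuum model of acetonitrile that comes to 14.9 kcal/mol. The blind forecast of 20.0 kcal/mol for the barrier in electronic energy above the complex of the two partners at B3LYP-D3(BJ)/ma-def2-SVP (with p functions on hydrogen) in a conductor-like polarizable continuum model of acetonitrile was 5.1 kcal/mol too high.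

Each changing bond has its own mark on the stretch. S1-C7 reaches half of its change at 55% of the stretch of the path in which the bonds change, and C7-Br6 reaches half of its change at 48% of that stretch. Concerning the sequence, the blind forecast that C7-Br6 would change before S1-C7 along the path has the numbers leaning in its favour: they put C7-Br6 ahead, though not by enough on every measure for a firm call. The forecast that the path would run in one stage holds: the path has a single stage.

Now look again at S1-C7 and C7-Br6: 74% into the stretch of the path in which the bonds change, the electronic energy at B3LYP-D3(BJ)/ma-def2-SVP (with p functions on hydrogen) in a conductor-like polarizable continuum model of acetonitrile stands at 8.9 kcal/mol above the complex of the two partners; S1-C7 is 2.15 Å long (bond order 0.74), C7-Br6 is 2.71 Å long (0.19).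

Note that the point at 74% of that stretch is not the path's end: its energy stands 17.6 kcal/mol above the minimum at the product end of the path. In the calculation, the step has a reaction energy of -8.7 kcal/mol in electronic energy between the minima at the two ends of the path at B3LYP-D3(BJ)/ma-def2-SVP (with p functions on hydrogen) in a conductor-like polarizable continuum model of acetonitrile.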